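Take the step as drawn: `CN(C)C(=O)C[C@H]1c2cc(C#N)ccc2OC(C)(C)[C@H]1[OH:7].CC(C)[C:2](=O)[n+:6]1ccc(N2CCCC2)cc1.C[C:8](=O)[O-:5]>>CC(C)[C:2](=O)[O:7][C@H]1[C@@H](CC(=O)N(C)C)c2cc(C#N)ccc2OC1(C)C.C[C:8](=O)[OH:5].c1c[n:6]ccc1N1CCCC1`. Here O7-C2 and H7-O5 form, while C2-N6 and O7-H7 break.

What happens here is an acyl transfer from an acyl pyridinium ion to an alcohol, with a carboxylate taking the proton.

What stands on the reacting atoms? C2 carries a doubly bonded oxygen and an isopropyl group, and its third neighbour is N6, the ring nitrogen of the pyridinium, with a formal positive charge. A pyrrolidine ring sits on the pyridinium carbon opposite N6. O7 is the hydroxyl oxygen of the substrate and holds H7. The carbon bearing O7 has one neighbour with two methyl groups and another with the dimethylamide side chain. O5 bears the formal negative charge of the acetate and is bonded to C8.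

How long is the carbon-nitrogen bond that has to break? The isobutyryl pyrrolidinopyridinium has C2-N6 at 1.48 Å at the start of the path, and the saddle point shows C2-N6 at 1.53 Å in the transition structure.

How close do O7 and C2 stand in that same picture? The saddle point has O7-C2 of length 2.04 Å in the transition structure, and the finished ester has an O7-C2 length of 1.37 Å at the product end.

Where does H7 stand between its two oxygens? The hydroxyl group has an O7-H7 distance of 1.01 Å at the path's reactant end. The saddle point shows O7-H7 measuring 1.28 Å at the saddle point beside an H7-O5 separation of 1.14 Å at the saddle point. The acetic acid has H7-O5 at 0.98 Å in the path's last minimum.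

GFN2-xTB provided the Wiberg bond orders. What are they for the two bonds at C2? The computed structure shows O7-C2 with a bond order of 0.27 at the transition state and C2-N6 with a bond order of 0.83.

And for the two bonds at H7? The same structure has O7-H7 with a bond order of 0.30 and H7-O5 with a bond order of 0.52. The acetate shows C8-O5 with a bond order of 1.31.

How high is the barrier, and where does the step finish?

Both geometries and energies were produced by OrbMol v2, which is a neural network potential. The potential imitates ωB97M-V/def2-TZVPD. Each electronic energy includes a correction from a small network taught on related steps at the potential's target DFT level. The scale is gas-phase electronic energy, from the reactant-side minimum; in that minimum the molecules form one complex. The computation returns a barrier of 6.3 kcal/mol. The step as a whole comes out with a -18.5 kcal/mol reaction energy between the minima at either end, where the products lie together as one complex. Only one starting conformer and arrangement of the partners was followed. Zero-point energy is not part of the electronic energies, and a hydrogen moves in this step. The path ends with the pyridine off the carbon, and a shallow adduct in between cannot be ruled out at the reference level.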